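Let us begin with the ring in which the bonds change, in `N#CC[N:1]=[N+:4]=[N-:8].COc1cccc([C:2]#[C:5]C)c1>>COc1cccc(-[c:2]2[n:1](CC#N)[n:4][n:8][c:5]2C)c1`. At the saddle point the reacting atoms form a ring of five: N1, N4, N8, C5 and C2.

The step drawn here, read from left to right, is a 1,3-dipolar cycloaddition of an azide to an alkyne.

On the left, the azide carries a cyanomethyl group on N1. In the alkyne, C2 bears the methoxyphenyl ring and C5 bears a methyl group. Two bonds form, N1-C2 and N8-C5. The saddle point and the minima on both sides were optimised at B3LYP-D3(BJ)/def2-SVP in the gas phase, and every other level we write up here is a single point on those structures. We have two questions on the board. What does each of the other levels do to the barrier? And how high is the barrier at each one?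

From here on, energies are given in electronic energy at B3LYP-D3(BJ)/def2-SVP in the gas phase and a barrier is counted from the separated molecules, unless something else is named.

We start with the shifts and keep the basis set of the geometry's own level while we change the functional: going from B3LYP-D3(BJ)/def2-SVP to B3LYP/def2-SVP//B3LYP-D3(BJ)/def2-SVP, in electronic energy in the gas phase, raises the barrier, counted from the separated molecules, by 9.4 kcal/mol. Staying on that basis set with another functional, going from B3LYP-D3(BJ)/def2-SVP to PBE0-D3(BJ)/def2-SVP//B3LYP-D3(BJ)/def2-SVP, in electronic energy in the gas phase, moves the barrier, counted from the separated molecules, by 0.4 kcal/mol: the two values count as about the same. Now we hold the functional and change the basis set: going from B3LYP-D3(BJ)/def2-SVP to B3LYP-D3(BJ)/def2-TZVP//B3LYP-D3(BJ)/def2-SVP, in electronic energy in the gas phase, raises the barrier, counted from the separated molecules, by 4.1 kcal/mol. On that new basis set with another functional, going from B3LYP-D3(BJ)/def2-SVP to ωB97M-V/def2-TZVP//B3LYP-D3(BJ)/def2-SVP, in electronic energy in the gas phase, raises the barrier, counted from the separated molecules, by 6.4 kcal/mol. The last level on our board brings its own functional and its own basis set: going from B3LYP-D3(BJ)/def2-SVP to M06-2X/6-311+G(d,p)//B3LYP-D3(BJ)/def2-SVP, in electronic energy in the gas phase, raises the barrier, counted from the separated molecules, by 6.3 kcal/mol.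

Now the barriers themselves, in the same order. The geometry's own level heads the column with a barrier that comes to 10.8 kcal/mol above the separated molecules, in electronic energy at B3LYP-D3(BJ)/def2-SVP in the gas phase. Under it we write a barrier that comes to 20.2 kcal/mol above the separated molecules, in electronic energy at B3LYP/def2-SVP//B3LYP-D3(BJ)/def2-SVP in the gas phase. The next line holds a barrier that comes to 11.2 kcal/mol above the separated molecules, in electronic energy at PBE0-D3(BJ)/def2-SVP//B3LYP-D3(BJ)/def2-SVP in the gas phase. Turning to the other basis sets, the calculation gives a barrier that comes to 14.9 kcal/mol above the separated molecules, in electronic energy at B3LYP-D3(BJ)/def2-TZVP//B3LYP-D3(BJ)/def2-SVP in the gas phase. Then comes a barrier that comes to 17.2 kcal/mol above the separated molecules, in electronic energy at ωB97M-V/def2-TZVP//B3LYP-D3(BJ)/def2-SVP in the gas phase. The column closes with a barrier that comes to 17.1 kcal/mol above the separated molecules, in electronic energy at M06-2X/6-311+G(d,p)//B3LYP-D3(BJ)/def2-SVP in the gas phase.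

What separates the two ends of the step, the reactants on the left and the product on the right? The geometry's own level puts down a -74.1 kcal/mol reaction energy between the separate, relaxed molecules of the two sides, in electronic energy at B3LYP-D3(BJ)/def2-SVP in the gas phase. Our next entry is a -64.3 kcal/mol reaction energy between the separate, relaxed molecules of the two sides, in electronic energy at B3LYP/def2-SVP//B3LYP-D3(BJ)/def2-SVP in the gas phase. After that we note a -83.0 kcal/mol reaction energy between the separate, relaxed molecules of the two sides, in electronic energy at PBE0-D3(BJ)/def2-SVP//B3LYP-D3(BJ)/def2-SVP in the gas phase. On the other basis sets, we have a -65.9 kcal/mol reaction energy between the separate, relaxed molecules of the two sides, in electronic energy at B3LYP-D3(BJ)/def2-TZVP//B3LYP-D3(BJ)/def2-SVP in the gas phase. The next entry is a -74.4 kcal/mol reaction energy between the separate, relaxed molecules of the two sides, in electronic energy at ωB97M-V/def2-TZVP//B3LYP-D3(BJ)/def2-SVP in the gas phase. We finish the column with a -73.7 kcal/mol reaction energy between the separate, relaxed molecules of the two sides, in electronic energy at M06-2X/6-311+G(d,p)//B3LYP-D3(BJ)/def2-SVP in the gas phase.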